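In `C[N:3](C)[CH:9](N)/[CH:8]=[N:4]\O>>C[N:3](C)[CH:8]1[N:4](O)[CH:9]1N` the bonds to be made are N3-C8 and C9-N4, and the bond to be broken is C9-N3.

A class means here the same pattern of bonds that form, break or change their order, between the same elements; its members are steps of two public data sets, computed anew.

What is the reactant? The molecule `C[N:3](C)[CH:9](N)/[CH:8]=[N:4]\O` is an oxime on a backbone of two carbons, and it is neutral, with no formal charge on any atom. C8 is the oxime carbon: it bears one hydrogen and is joined to N4 by a double bond. N4 carries the hydroxyl group.

What sits on the neighbouring carbon? C9 bears one hydrogen, a primary amino group and a dimethylamino group, whose nitrogen is N3. Two nitrogens therefore stand on C9, and N4 is the only nitrogen on C8.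

What happens to the dimethylamino group? C9-N3 breaks and N3-C8 forms. The group keeps both its methyl groups and changes its carbon, from C9 to C8.

What happens to the oxime nitrogen? C9-N4 forms, and C8-N4 drops to a single bond. N4 thus ends up bound to both carbons, while the bond between the two carbons stays as drawn.

Which atoms take part? The four reacting atoms N3, C8, N4 and C9 form a ring of four atoms at the saddle point. The primary amino group and the hydroxyl group stand outside the list of changing bonds.

What is new in the product? The molecule `C[N:3](C)[CH:8]1[CH:9](N)[N:4]1O` has a new ring of three atoms, C8, N4 and C9. In it C8 bears the dimethylamino group, C9 the primary amino group, and N4 the hydroxyl group.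

Geometries from B3LYP-D3(BJ)/def2-SVP; on them electronic energies in the gas phase, barriers from the minimum at the reactant end of the path.

-1.5 kcal/mol: by so much this step's barrier moves from M06-2X/def2-TZVP, 59.5 kcal/mol, to ωB97M-V/def2-TZVP, 58.0 kcal/mol.

Of its class 101 steps are computed alike: for them that move has a median of -0.8 kcal/mol, and eight of ten lie between -1.9 kcal/mol and +0.4 kcal/mol: this step lies inside that span.

For a next step of this class computed alike: add the class's median to the barrier at M06-2X/def2-TZVP and allow for 1.2 kcal/mol: in eight of ten or more of these steps the sum lay that near the barrier at ωB97M-V/def2-TZVP.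

For this step too the sum came within the allowance: 58.7 kcal/mol, 0.7 kcal/mol from its barrier at ωB97M-V/def2-TZVP; with nothing added the two barriers lie 1.5 kcal/mol apart; this step is itself among the 101 steps counted.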